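`N#C[C:7]1=[CH:9][CH2:5][S:1](=O)(=O)[CH2:2][CH:3]=[CH:4]1`

Sulfur S1 bears two oxygens and stands between two methylene groups, C2 and C5, in a seven-membered ring. The step as drawn is `N#C[C:7]1=[CH:9][CH2:5][S:1](=O)(=O)[CH2:2][CH:3]=[CH:4]1>>N#C/[C:7]([CH:9]=[CH2:5])=[CH:4]/[CH:3]=[CH2:2].O=[S:1]=O`. As drawn, from left to right, this step is a cheletropic loss of sulfur dioxide from a 2,7-dihydrothiepine 1,1-dioxide to a hexa-1,3,5-triene whose middle double bond is cis along the chain.

What lies beyond those two methylene groups? C5 is joined to C9 and C2 to C3, and C9 and C3 are ring carbons that each have one hydrogen and a double bond. C9 is double-bonded to C7, which carries the cyano group; C3 is double-bonded to C4, which carries a hydrogen. A single bond, C7-C4, links the two double bonds, so the ring holds a conjugated diene running from C3 to C9, with the cyano group on one of its inner carbons.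

Which bonds break at sulfur? C5-S1 and C2-S1 break, and S1 departs with both its oxygens as sulfur dioxide, `O=S=O`. The ring opens to the chain `C=C/C=C(/C#N)C=C`.

What is new in that chain? C5-C9, C7-C4 and C3-C2 each rise to a double bond, and C9-C7 and C4-C3 each drop to a single bond. C5 and C2 are now the methylene ends of the chain, and the cyano group at C7 sits on its middle double bond.

On geometries from B3LYP-D3(BJ)/def2-SVP throughout: electronic energies in the gas phase, with barriers from the reactant at its lowest located minimum. This step's barrier reads 34.0 kcal/mol at M06-2X/def2-TZVP and 36.9 kcal/mol at ωB97M-V/def2-TZVP, a move by +2.9 kcal/mol. The median move among 137 steps of its class computed alike is +2.7 kcal/mol; the middle eight tenths reach from +2.5 kcal/mol to +3.0 kcal/mol: this step lies inside that span. The ωB97M-V/def2-TZVP barrier of a next step computed alike is estimated from its M06-2X/def2-TZVP barrier by adding the class's median, and 0.3 kcal/mol is the allowance: eight of ten or more of the steps counted came within the allowance. Left as it stands, this step's 34.0 kcal/mol at M06-2X/def2-TZVP lies 2.9 kcal/mol from its barrier at ωB97M-V/def2-TZVP; the sum with the median, 36.7 kcal/mol, is 0.2 kcal/mol off, within the allowance. The 137 steps counted include this step.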